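How far apart, and in which direction, do the barriers of one step lie in two kinds of calculation on the same geometries, where does that step stand among its like, and what carries over to a next one? The step as drawn is `C#[C:8][CH2:1][N:4](C)[C:2](C)=O>>C[N:4]=[CH2:1].C#[C:8][C:2](C)=O`: N4 bears a methyl group, C2 bears a methyl group and the carbonyl oxygen, C1 bears two hydrogens, and C8 is the inner carbon of a terminal alkyne. A carbon-carbon bond forms, a carbon-carbon bond breaks, a carbon-nitrogen bond breaks and a carbon-nitrogen single bond becomes a double bond: this pattern the step shares with the other members of its class, steps that start from one molecule, all from two public data sets, all recomputed alike. Membership goes by the changing bonds and by which of them share an atom, not by what else the molecule bears; the largest member has 10 non-hydrogen atoms. The reactant `C#[C:8][CH2:1][N:4](C)[C:2](C)=O` is one open-chain tertiary amide: N4 is the amide nitrogen, C2 its carbonyl carbon, and C1 the methylene carbon that joins N4 to the alkyne. C2-C8 forms, C1-C8 breaks, N4-C2 breaks, and C1-N4 rises to a double bond. At the saddle point the reacting atoms form a ring of four atoms: C1, N4, C2 and C8. One molecule gives two. The imine `[CH2:1]=[N:4]C` has its new double bond between N4 and the methylene carbon C1, and the ketone `C#[C:8][C:2](C)=O` has its new bond between the carbonyl carbon C2 and the alkyne carbon C8. The geometries come from B3LYP-D3(BJ)/def2-SVP; the barriers, electronic energies in the gas phase, count from the minimum at the reactant end of the path. Between B3LYP/def2-SVP and B3LYP-D3(BJ)/def2-SVP this step's barrier moves by -1.9 kcal/mol: from 88.3 kcal/mol to 86.4 kcal/mol. Its class, 162 steps computed alike, has a median of -0.6 kcal/mol for that change, with eight of ten from -1.7 kcal/mol to +0.2 kcal/mol: this step lies under the lower end of that span. A median move of -0.6 kcal/mol is less than the scatter around it: the allowance counts for more than the median; what carries over to a next step computed alike is the barrier at B3LYP/def2-SVP plus the class's median, with an allowance of 1.1 kcal/mol, as an estimate of the barrier at B3LYP-D3(BJ)/def2-SVP: in the class itself that held for eight of ten or more of the steps. Left as it stands, this step's 88.3 kcal/mol at B3LYP/def2-SVP lies 1.9 kcal/mol from its barrier at B3LYP-D3(BJ)/def2-SVP; the sum with the median, 87.7 kcal/mol, is 1.3 kcal/mol off, outside the allowance. This step belongs to the 162 steps counted.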